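`C/[N:7]=[N+:4](/C)[O-:2].C[CH:9]=[CH2:6]`

Two new bonds have to be made in this step: N7-C9 forms and O2-C6 forms. Nothing has to break outright. In the same step N7-N4 drops to a single bond and C9-C6 drops to a single bond. The partners are `C/[N:7]=[N+:4](/C)[O-:2]`, in which O2 and N7 are the two ends of the chain O2, N4, N7, and `[CH2:6]=[CH:9]C`, in which the methyl group stands on C9 and C6 is a methylene end. In the product `C[C@@H:9]1[CH2:6][O:2][N:4](C)[N:7]1C` the methyl groups remain on N7, N4 and C9, and a ring closes through O2 and C6 on one side and N7 and C9 on the other.

The saddle point was optimised at B3LYP-D3(BJ)/def2-SVP in the gas phase, and so were the minima on both sides. At the saddle point the reacting atoms form a ring of five atoms, and the transition state is endo. Every other level taken up here is a single point on those geometries. How high does the saddle point lie above the starting molecules? How far does that number differ from level to level, and what becomes of the energy of the whole step?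

Barriers are counted from the separated molecules; unless something else is named they are given in electronic energy, in the gas phase, at B3LYP-D3(BJ)/def2-SVP. The calculation gives a barrier of 24.6 kcal/mol in electronic energy above the separated molecules at B3LYP-D3(BJ)/def2-SVP in the gas phase. For the whole step it has a reaction energy in electronic energy between the separate, relaxed molecules of the two sides at B3LYP-D3(BJ)/def2-SVP in the gas phase that comes to -12.7 kcal/mol.

The basis set is the one thing changed in the next single point. This yields a barrier of 23.5 kcal/mol in electronic energy above the separated molecules at B3LYP-D3(BJ)/6-31G(d)//B3LYP-D3(BJ)/def2-SVP in the gas phase. The whole step then stands at a reaction energy in electronic energy between the separate, relaxed molecules of the two sides at B3LYP-D3(BJ)/6-31G(d)//B3LYP-D3(BJ)/def2-SVP in the gas phase that comes to -14.1 kcal/mol.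

A second functional comes next, with the basis set of the optimisation. Here the computed result is a barrier of 23.9 kcal/mol in electronic energy above the separated molecules at PBE0-D3(BJ)/def2-SVP//B3LYP-D3(BJ)/def2-SVP in the gas phase. Beside it stands a reaction energy in electronic energy between the separate, relaxed molecules of the two sides at PBE0-D3(BJ)/def2-SVP//B3LYP-D3(BJ)/def2-SVP in the gas phase that comes to -18.4 kcal/mol. Going from B3LYP-D3(BJ)/def2-SVP to PBE0-D3(BJ)/def2-SVP//B3LYP-D3(BJ)/def2-SVP, in electronic energy in the gas phase, moves the barrier, counted from the separated molecules, by 0.7 kcal/mol, which counts as about the same.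

One further basis set is then taken up with that functional. On the same geometries the result is a barrier of 27.5 kcal/mol in electronic energy above the separated molecules at PBE0-D3(BJ)/def2-TZVP//B3LYP-D3(BJ)/def2-SVP in the gas phase. For the whole step the calculation has a reaction energy in electronic energy between the separate, relaxed molecules of the two sides at PBE0-D3(BJ)/def2-TZVP//B3LYP-D3(BJ)/def2-SVP in the gas phase that comes to -14.2 kcal/mol. Going from B3LYP-D3(BJ)/def2-SVP to PBE0-D3(BJ)/def2-TZVP//B3LYP-D3(BJ)/def2-SVP, in electronic energy in the gas phase, raises the barrier, counted from the separated molecules, by 2.9 kcal/mol.

The series closes with a third functional and a basis set of its own. The saddle point there stands at a barrier of 27.9 kcal/mol in electronic energy above the separated molecules at M06-2X/6-311+G(d,p)//B3LYP-D3(BJ)/def2-SVP in the gas phase. The whole step has a reaction energy in electronic energy between the separate, relaxed molecules of the two sides at M06-2X/6-311+G(d,p)//B3LYP-D3(BJ)/def2-SVP in the gas phase that comes to -17.9 kcal/mol. Going from B3LYP-D3(BJ)/def2-SVP to M06-2X/6-311+G(d,p)//B3LYP-D3(BJ)/def2-SVP, in electronic energy in the gas phase, raises the barrier, counted from the separated molecules, by 3.4 kcal/mol.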